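The reactant `C[C@H]1CO[C@@H](C)C1` is a saturated five-membered ring made of one oxygen and four carbons, with two methyl groups on ring carbons. With labels it reads `C[C@H]1C[O:3][C@@H:8](C)[CH2:6]1`. C8 is the ring carbon bonded to the oxygen O3; it also bears a methyl group, the hydrogen H8 and the ring methylene C6. C6 is joined on its other side to the second methyl-bearing ring carbon, and that carbon is linked through a further methylene to O3.

The product `CC(C[O+:3]=[C-:8]C)[CH3:6]` is an open chain. C8-C6 breaks, so the ring opens. C8-H8 breaks and C6-H8 forms, which turns the former ring methylene C6 into a methyl group. C8 keeps only its methyl group and O3, and it is drawn with a negative formal charge beside a positive one on O3. O3-C8 rises to a double bond in the drawn product. The whole change is `C[C@H]1C[O:3][C@@H:8](C)[CH2:6]1>>CC(C[O+:3]=[C-:8]C)[CH3:6]`.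

At the saddle point C8, H8 and C6 form a three-membered ring of reacting atoms, while the changing bond O3-C8 lies outside that ring. The hydrogen thus passes between two carbons that are bonded to each other in the reactant, in the same step in which these carbons part.

The saddle point and the minima on both sides of it were optimised at B3LYP-D3(BJ)/def2-SVP in the gas phase; the other levels are single points on those geometries. How high is the barrier for this step, and how far does the number differ when the level is changed? As a convention for the energies, barriers are counted from the minimum at the reactant end of the path; unless something else is named they are given in electronic energy, in the gas phase, at B3LYP-D3(BJ)/def2-SVP.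

The shifts are taken with the geometry's own level as the starting point. For the level of the same name without the added term, going from B3LYP-D3(BJ)/def2-SVP to B3LYP/def2-SVP//B3LYP-D3(BJ)/def2-SVP, in electronic energy in the gas phase, moves the barrier, counted from the minimum at the reactant end of the path, by 0.9 kcal/mol, which counts as about the same. For the next one, going from B3LYP-D3(BJ)/def2-SVP to M06-2X/def2-TZVP//B3LYP-D3(BJ)/def2-SVP, in electronic energy in the gas phase, raises the barrier, counted from the minimum at the reactant end of the path, by 2.8 kcal/mol. For the remaining level, going from B3LYP-D3(BJ)/def2-SVP to ωB97M-V/def2-TZVP//B3LYP-D3(BJ)/def2-SVP, in electronic energy in the gas phase, raises the barrier, counted from the minimum at the reactant end of the path, by 2.9 kcal/mol.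

The barriers themselves come in the same order of levels: on the geometries optimised at B3LYP-D3(BJ)/def2-SVP, the saddle point's and those of the minima on both sides, the barrier in electronic energy above the minimum at the reactant end of the path in the gas phase comes to 86.0 kcal/mol at B3LYP-D3(BJ)/def2-SVP, 86.8 kcal/mol at B3LYP/def2-SVP, 88.8 kcal/mol at M06-2X/def2-TZVP and 88.8 kcal/mol at ωB97M-V/def2-TZVP.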